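In `C[C:4]([O:1][CH2:8][C:9](c1ccco1)=[CH2:3])=[S:6]>>C[C:4](=[O:1])[S:6][CH2:3][C:9](c1ccco1)=[CH2:8]`, a methyl group sits on C4, and a furan ring sits on C9, bonded through the ring carbon next to the furan oxygen. The step drawn here, read from left to right, is a [3,3] rearrangement of an O-allylic thiono compound to the S-allylic thiolo compound, drawn as one step. C3 and C8 each bear two hydrogens, and C9 bears none. The reactant `[CH2:3]=[C:9]([CH2:8][O:1][C:4](C)=[S:6])c1ccco1` is built around C4, which carries the methyl group, a double bond to S6 and a single bond to O1. O1 links on to the methylene carbon C8, C8 is bonded to C9, and C9 bears a double bond to the terminal methylene carbon C3. The product `[CH2:8]=[C:9]([CH2:3][S:6][C:4](C)=[O:1])c1ccco1` has at C4 the methyl group, a double bond to O1 and a single bond to S6. S6 is bonded to the methylene carbon C3, C3 is bonded to C9, and C9 bears a double bond to the terminal methylene carbon C8. The new bond on the product side is S6-C3, and the bond gone from the reactant is O1-C8. C4-O1 rises to a double bond, and S6-C4 drops to a single bond. C8-C9 rises to a double bond, and C9-C3 drops to a single bond. All energies are electronic energies in the gas phase; by reaction energy is meant the difference between the reactant and the product, each at its lowest located minimum; both levels are run on one set of geometries, from B3LYP-D3(BJ)/def2-SVP. This step's reaction energy reads -12.0 kcal/mol at M06-2X/def2-TZVP and -13.8 kcal/mol at ωB97M-V/def2-TZVP: the reaction energy shifts by -1.8 kcal/mol. Within the class, over 344 counted steps, the shift has a median of -1.4 kcal/mol, eight of ten from -1.8 kcal/mol to -1.1 kcal/mol; this step is among those counted and lies at the lower end of that span. On a further step of the class, take 1.4 kcal/mol off the value at M06-2X/def2-TZVP, and the result estimates its reaction energy at ωB97M-V/def2-TZVP, give or take 0.4 kcal/mol (how far the span above reaches from its median); the margin is on the shift between the two levels alone, not on how accurate either level is. On this step: -12.0 kcal/mol less 1.4 kcal/mol gives -13.4 kcal/mol, against -13.8 kcal/mol at ωB97M-V/def2-TZVP, a gap of 0.4 kcal/mol, inside the margin.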